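How far does the barrier of this step differ from level to level when the structures stay as they are?

Good question, and we will start from the drawing, with no energy yet: `COC(=O)c1ccc(-c2cccc[c:5]2[N+:8]#[C-:2])cc1>>COC(=O)c1ccc(-c2cccc[c:5]2[C:2]#[N:8])cc1`. On the left, C5 is a carbon of a benzene ring. It carries N8, which has a formal plus charge and is triply bonded to the terminal C2, which has a formal minus charge. The ring carbon next to C5 carries a second benzene ring, and that second ring has a methyl ester group at the position opposite the link between the rings. On the right, C5 carries C2, C2 is triply bonded to N8, and the formal charges are gone. The two rings and the ester group stay as they were. So the C5-C2 bond forms and the C5-N8 bond breaks, while C2 and N8 remain joined.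

The step drawn here, read from left to right, is a rearrangement of an isocyanide to a nitrile.

The saddle point and the minima on both sides were optimised at B3LYP-D3(BJ)/def2-SVP. Every other level in this answer is a single point on those geometries. That leaves three questions for us. How high is the barrier at each level? What reaction energy does each level give? And what is the shift at each level, set against the level of the geometries?

Energies are given in electronic energy at B3LYP-D3(BJ)/def2-SVP in the gas phase, unless something else is named, and a barrier is counted from the reactant at its lowest located minimum. We take the barrier of the step on its optimised structures, and the calculation arrives at a barrier of 42.2 kcal/mol in electronic energy above the reactant at its lowest located minimum at B3LYP-D3(BJ)/def2-SVP in the gas phase. A single point on the same structures yields a barrier of 38.7 kcal/mol in electronic energy above the reactant at its lowest located minimum at B3LYP/6-31G(d)//B3LYP-D3(BJ)/def2-SVP in the gas phase. The next single point comes to a barrier of 41.8 kcal/mol in electronic energy above the reactant at its lowest located minimum at B3LYP/def2-SVP//B3LYP-D3(BJ)/def2-SVP in the gas phase. Two levels remain. One of them yields a barrier of 38.1 kcal/mol in electronic energy above the reactant at its lowest located minimum at PBE0-D3(BJ)/def2-TZVP//B3LYP-D3(BJ)/def2-SVP in the gas phase. The other yields a barrier of 39.1 kcal/mol in electronic energy above the reactant at its lowest located minimum at ωB97X-D/def2-TZVP//B3LYP-D3(BJ)/def2-SVP in the gas phase.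

Now we turn from the saddle point to the two ends of the step. The optimised structures have a -19.4 kcal/mol reaction energy in electronic energy between the separate, relaxed molecules of the two sides at B3LYP-D3(BJ)/def2-SVP in the gas phase. The single points, in the same order, begin with a -21.8 kcal/mol reaction energy in electronic energy between the separate, relaxed molecules of the two sides at B3LYP/6-31G(d)//B3LYP-D3(BJ)/def2-SVP in the gas phase. Next comes a -19.7 kcal/mol reaction energy in electronic energy between the separate, relaxed molecules of the two sides at B3LYP/def2-SVP//B3LYP-D3(BJ)/def2-SVP in the gas phase. The third is a -21.5 kcal/mol reaction energy in electronic energy between the separate, relaxed molecules of the two sides at PBE0-D3(BJ)/def2-TZVP//B3LYP-D3(BJ)/def2-SVP in the gas phase. The series closes with a -20.6 kcal/mol reaction energy in electronic energy between the separate, relaxed molecules of the two sides at ωB97X-D/def2-TZVP//B3LYP-D3(BJ)/def2-SVP in the gas phase.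

That brings us back to your question, the shifts of the barrier, again in the same order. To begin, set against B3LYP-D3(BJ)/def2-SVP, B3LYP/6-31G(d)//B3LYP-D3(BJ)/def2-SVP lowers the barrier, counted from the reactant at its lowest located minimum, by 3.5 kcal/mol, both in electronic energy in the gas phase. Next, set against B3LYP-D3(BJ)/def2-SVP, B3LYP/def2-SVP//B3LYP-D3(BJ)/def2-SVP moves the barrier, counted from the reactant at its lowest located minimum, by 0.4 kcal/mol, which counts as about the same, both in electronic energy in the gas phase. Then, set against B3LYP-D3(BJ)/def2-SVP, PBE0-D3(BJ)/def2-TZVP//B3LYP-D3(BJ)/def2-SVP lowers the barrier, counted from the reactant at its lowest located minimum, by 4.1 kcal/mol, both in electronic energy in the gas phase. Finally, set against B3LYP-D3(BJ)/def2-SVP, ωB97X-D/def2-TZVP//B3LYP-D3(BJ)/def2-SVP lowers the barrier, counted from the reactant at its lowest located minimum, by 3.1 kcal/mol, both in electronic energy in the gas phase.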